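A: The forecaster's first thought went to the two nitrogens that bridge the ring. Here is the step as drawn: `C[C@@]1(CO)C[C@@H:8]2[CH:3]=[CH:5][C@H:6]1[N:9]=[N:2]2>>C[C@@]1(CO)C[CH:8]=[CH:3][CH:5]=[CH:6]1.[N:2]#[N:9]`. As drawn, from left to right, this step is a retro-Diels-Alder loss of dinitrogen from the bridged adduct of an azine and an alkene or allene.

B: What can be read off the drawing before anyone reasons about it?

A: C8 and C6 are the bridgeheads of the bicycle. N2 sits on C8, N9 sits on C6, and the two nitrogens are joined to each other. C3 and C5 carry the double bond of the second bridge. The third bridge runs from C6 through a quaternary carbon bearing the methyl and hydroxymethyl groups, then through a methylene to C8. The bonds C8-N2 and N9-C6 break. C8-C3 rises to a double bond, C6-C5 rises to a double bond, N2-N9 rises to a triple bond, and C5-C3 drops to a single bond. What remains is a six-membered carbon ring with two double bonds, and free dinitrogen.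

B: How did the forecaster expect those bonds to go?

A: The forecaster reasoned that the nitrogens would leave in one motion, with both carbon-nitrogen bonds breaking together.

B: And where should the transition state lie along the path?

A: The forecaster judged the driving force to be very large. It reasoned that dinitrogen would be a very stable product and that the ring would gain a conjugated diene. The forecaster concluded that such a step should have an early transition state with both carbon-nitrogen bonds stretched moderately.

B: Did it tell the two bonds apart?

A: The forecaster expected the quaternary carbon next to C6 to add a little inductive donation. It expected N9-C6 to trail C8-N2 slightly, with C8-N2 the longer of the two at the saddle point.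

B: And the height of the barrier?

A: The forecaster thought the nitrogen bridge was already poised to leave. It reasoned that the alkene bridge would supply extra conjugation in the product. The barrier should then stay below that of a saturated bicyclic azo compound.

B: Now the calculation. Which energies come first?

A: Here the level is ωB97M-V/def2-TZVP//B3LYP-D3(BJ)/def2-SVP in the gas phase, energies are told in electronic energy and a barrier is measured from the minimum at the reactant end of the path, save where something else is named. The step as a whole comes to a reaction energy of -40.5 kcal/mol at ωB97M-V/def2-TZVP//B3LYP-D3(BJ)/def2-SVP in the gas phase, in electronic energy, between the minima at the two ends of the path.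

B: And the climb to the saddle point?

A: The calculation gives a barrier of 9.6 kcal/mol at ωB97M-V/def2-TZVP//B3LYP-D3(BJ)/def2-SVP in the gas phase, in electronic energy, above the minimum at the reactant end of the path. The blind forecast of 27.0 kcal/mol for the barrier in electronic energy above the minimum at the reactant end of the path at ωB97M-V/def2-TZVP//B3LYP-D3(BJ)/def2-SVP in the gas phase turned out 17.4 kcal/mol too high.

B: What do the breaking bonds do on the way up?

A: The optimised structure has C8-N2 at 1.52 Å at the reactant end of the path. Next comes C8-N2 at 1.81 Å at the transition state. The forecast of 2.12 Å for C8-N2 turned out 0.31 Å too long.

B: And the other carbon-nitrogen bond?

A: It opens with N9-C6 at 1.52 Å at the reactant end of the path. Next comes N9-C6 at 1.82 Å at the transition state. The forecast of 2.08 Å for N9-C6 turned out 0.26 Å too long.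

B: How do the two move along the path?

A: Charges are IAO charges and bond orders are Wiberg bond orders in the IAO basis, at B3LYP-D3(BJ)/def2-SVP. Along the path the bonds change in one stage, and along the path C8-N2 and N9-C6 change together.

B: What do the bond orders look like at the saddle point?

A: The breaking pair stands at a C8-N2 bond order of 0.59 at the transition state and an N9-C6 bond order of 0.60. Between the nitrogens the calculation finds an N2-N9 bond order of 2.31. Around the ring there are a C8-C3 bond order of 1.24, a C6-C5 bond order of 1.25 and a C5-C3 bond order of 1.59.

B: How far along is the saddle point, then?

A: C8-N2 has made 36% of its change in bond order, and N9-C6 has made 36% of its change in bond order. On average the two breaking bonds stand at 36% of their change in bond order. The blind forecast that the transition state would be early holds: the transition state is early.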